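Start with the groups on the reacting atoms. In the azide `Clc1ccc([N:9]=[N+:2]=[N-:4])cc1` a para-chlorophenyl ring sits on N9, N4 at the other end of the chain bears no group, and N2 stands between them with the positive formal charge. In the alkene `CO[CH:1]=[CH2:5]` a methoxy group sits on C1, and C5 is a bare methylene end, joined to C1 by a double bond. Each partner thus has one reacting end that carries a group and one that carries none.

Which atoms can pair up? The azide offers N9 and N4, the alkene offers C1 and C5, and two pairings exist. On the substituted carbon at substituted nitrogen path, N9-C1 forms and N4-C5 forms, giving `CO[C@@H:1]1[CH2:5][N:4]=[N:2][N:9]1c1ccc(Cl)cc1`. In this ring the methoxy-bearing C1 is bonded directly to the aryl-bearing N9, and the methylene C5 is bonded to N4. On the substituted carbon at terminal nitrogen path, N9-C5 forms and N4-C1 forms, giving `CO[C@@H:1]1[CH2:5][N:9](c2ccc(Cl)cc2)[N:2]=[N:4]1`. In this ring the aryl-bearing N9 is bonded to the methylene C5, and the methoxy-bearing C1 is bonded to N4. Either way a ring of five atoms closes, holding C1, C5, N2, N4 and N9. In both drawn products N9-N2 drops to a single bond, and C1-C5 drops to a single bond.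

What might one guess from these drawings alone? From the structures one would expect the methoxy group on C1 to raise the filled orbital of the alkene and to concentrate it on C5. The forecaster reasoned that the chlorophenyl ring on N9 would slightly lower the empty orbital of the azide. It reasoned that the main interaction would run from the filled orbital of the alkene into that empty orbital, whose largest coefficient it mistakenly placed on N9; in an azide that coefficient lies on the terminal nitrogen, here N4. From that mistaken premise, the forecaster expected that matching the large coefficients would pair N9 with C5 and leave N4 to bond to C1. The forecaster thought that the other pairing would, on the same premise, have the wrong orbital match, and would also put the aryl-bearing nitrogen beside the methoxy-bearing carbon. The forecaster expected that the substituted carbon at terminal nitrogen path would have the lower barrier. The forecaster judged that both effects would push the same way and would set the gap between the two barriers.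

Here the level is ωB97M-V/def2-TZVP//B3LYP-D3(BJ)/def2-SVP in the gas phase, energies are told in electronic energy and a barrier is measured from the separated molecules, save where something else is named. For the two barriers, the blind forecast that the substituted carbon at terminal nitrogen path would have the lower barrier does not hold: the barrier in electronic energy above the separated molecules at ωB97M-V/def2-TZVP//B3LYP-D3(BJ)/def2-SVP in the gas phase on the substituted carbon at substituted nitrogen path, 19.5 kcal/mol, is lower than that on the substituted carbon at terminal nitrogen path, 23.7 kcal/mol. The blind forecast of 4.0 kcal/mol for the gap by which the substituted carbon at terminal nitrogen path would lie below the other, both barriers taken in electronic energy above the separated molecules at ωB97M-V/def2-TZVP//B3LYP-D3(BJ)/def2-SVP in the gas phase, came out 8.2 kcal/mol too large.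

The substituted carbon at substituted nitrogen path is favoured over the substituted carbon at terminal nitrogen path, of the paths computed. Between the two saddle points, the barrier in electronic energy above the separated molecules at ωB97M-V/def2-TZVP//B3LYP-D3(BJ)/def2-SVP in the gas phase of the substituted carbon at terminal nitrogen path lies 4.2 kcal/mol above that of the substituted carbon at substituted nitrogen path.

Next come the transition states themselves. By bond order is meant the Wiberg bond order in the IAO basis, at B3LYP-D3(BJ)/def2-SVP. In each of them the reacting atoms form a ring of five atoms.

How far have the new bonds come? N9-C1 has covered 25% of the way to its product bond order at the transition state of the substituted carbon at substituted nitrogen path, and N4-C5 has covered 43% of the way to its product bond order. At the transition state of the substituted carbon at substituted nitrogen path, N9-C1 is less advanced than N4-C5.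

The other transition state comes next. N9-C5 has covered 35% of the way to its product bond order at the transition state of the substituted carbon at terminal nitrogen path, and N4-C1 has covered 36% of the way to its product bond order.

Set side by side, the mean share of their change in bond order that the two forming bonds have made at the transition state of the substituted carbon at substituted nitrogen path, 34%, and that at the transition state of the substituted carbon at terminal nitrogen path, 35%, are about the same. The balance between the two forming bonds has its own measure, and the synchronicity at the transition state of the substituted carbon at substituted nitrogen path, 0.74, is smaller than that at the transition state of the substituted carbon at terminal nitrogen path, 0.99. On the position along the path, the transition state is early in both paths.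

Two comparisons remain. Between the two ring products, the reaction energy in electronic energy between the separate, relaxed molecules of the two sides at ωB97M-V/def2-TZVP//B3LYP-D3(BJ)/def2-SVP in the gas phase on the substituted carbon at substituted nitrogen path, -31.8 kcal/mol, is lower than that on the substituted carbon at terminal nitrogen path, -29.2 kcal/mol. One last pair of barriers closes the account: the barrier in electronic energy above the separated molecules at B3LYP-D3(BJ)/def2-SVP in the gas phase on the substituted carbon at terminal nitrogen path, 17.3 kcal/mol, is higher than that on the substituted carbon at substituted nitrogen path, 12.5 kcal/mol.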